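What is the barrier when trimethylsilyl azide meets chloroacetylene, and what margin do I keep on a further step of this class?

Let us start from the drawing, `C[Si](C)(C)[N:3]=[N+:9]=[N-:8].Cl[C:6]#[CH:7]>>C[Si](C)(C)[n:3]1[n:9][n:8][c:6](Cl)[cH:7]1`: a trimethylsilyl group sits on N3, a chlorine on C6 and a hydrogen on C7.

As drawn, from left to right, this step is a 1,3-dipolar cycloaddition of an azide to an alkyne.

The azide is a chain of three nitrogens. N3 is the atom bound to silicon, N9 in the middle carries a formal positive charge, and N8 at the far end carries a formal negative charge and has no substituent. The other molecule is a small alkyne whose two carbons, C6 and C7, are joined by a triple bond. Each end of the azide chain meets one alkyne carbon: the new bond N3-C7 forms at one end and the new bond N8-C6 at the other. The product holds a new five-membered ring of three nitrogens and two carbons. In it, C7-C6, a triple bond in the alkyne, and N3-N9 and N9-N8, both drawn double in the azide, are ring bonds. N3 is now bound to silicon, N9 and C7, and C6 to chlorine, N8 and C7.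

In this class two molecules meet at the saddle point; its barriers here are measured from the separated molecules, at B3LYP-D3(BJ)/def2-SVP, gas phase, on that level's own geometries and harmonic frequencies.

Zero-point energy is what a molecule's vibrations keep at absolute zero; a barrier takes in its change from starting point to saddle point.

This step's barrier goes from 18.1 kcal/mol in electronic energy to 18.6 kcal/mol with zero-point energy: by +0.5 kcal/mol.

Four in five of 177 counted steps of the class show a correction from +0.5 kcal/mol to +0.9 kcal/mol, median +0.7 kcal/mol; this step's correction lies at the lower end of that range.

The rule to carry over: electronic barrier plus 0.7 kcal/mol gives the barrier with zero-point energy, within 0.2 kcal/mol for at least four in five counted steps.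

For this step the sum is 18.8 kcal/mol, the computed barrier 18.6 kcal/mol: a gap of 0.2 kcal/mol, inside the margin.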